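A: The forecaster could see the two reactant structures and the bonds that change, and it saw no number from the calculation. The reaction as drawn is `c1(c2c(-c3ccccc3)c(Cl)[c:8]([Cl:7])nc2nn1-c1ccccc1)N.c1(F)cc[c:9](cc1)[O-:4]>>c12c(nn(-c3ccccc3)c2N)n[c:8]([O:4][c:9]2ccc(cc2)F)c(Cl)c1-c1ccccc1.[Cl-:7]`.

B: What changes between the two sides?

A: O4 of the 4-fluorophenoxide forms a bond to C8 of the substrate, C8-Cl7 breaks, and Cl7 leaves as chloride. The drawing shows an attack of an anion at a halogen-bearing aromatic carbon.

B: What did the forecaster make of the substrate?

A: The forecaster reasoned that the pyridine-type ring nitrogen beside C8 could carry negative charge, and that the neighbouring chlorine would add inductive pull. It thought the fused pyrazole and its amino group would feed electron density into the ring. It judged the substrate to be only moderately activated.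

B: One transition state, or an intermediate in between?

A: The forecaster expected no deep addition intermediate from a good leaving group and a ring with just one aza activator. It pictured a single concerted, Meisenheimer-like transition state.

B: And the two bonds there?

A: The forecaster expected a clearly stretched C8-Cl7 bond at that transition state. It expected C8-O4 to be well formed but long.

B: What went into the barrier?

A: The forecaster thought a phenoxide was a delocalised, fairly weak nucleophile, and it reasoned that the para fluorine would weaken it further. A bare anion should stay reactive in the gas phase. The anion would also have to give up part of its binding to the amino group or aryl hydrogens to reach C8, and that should raise the barrier. The forecaster concluded with one figure for the barrier.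

B: What does the calculation say?

A: Both geometries and energies come from OrbMol v2, which is a neural network potential. Values are gas-phase free energy (1 atm, 298 K, low modes treated after Grimme), measured from the partners' complex. The computation shows a barrier of 20.6 kcal/mol. The blind guess of 17.0 kcal/mol for the barrier came out 3.6 kcal/mol too low. The barrier is counted from a single conformer and arrangement of the partners, and a lower one is not ruled out.

B: And the energy of the step as a whole?

A: The step comes with a -24.6 kcal/mol reaction energy, between the path's two minima, the products lying together as one complex.

B: How is the charge shared at the transition state?

A: Bond orders (Wiberg) and charges were taken from GFN2-xTB. The 4-fluorophenoxide has given up electron density at the transition state, and the substrate has taken up electron density at the transition state.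

B: And the bonds around O4 and C8?

A: The calculation gives C8-O4 with a bond order of 0.46 in the transition state, C8-Cl7 with a bond order of 0.90 and C9-O4 with a bond order of 1.19.

B: Now the lengths, beginning with the carbon-chlorine bond.

A: The reactant has C8-Cl7 at 1.75 Å at the reactant end of the path, and the saddle point has C8-Cl7 at 1.79 Å at the transition state. The guess of 2.10 Å for C8-Cl7 proved 0.31 Å too long.

B: And the carbon-oxygen bond?

A: The product has C8-O4 at 1.37 Å at the end of the path. The saddle point has C8-O4 of length 1.80 Å in the transition state. The guess of 1.90 Å for C8-O4 proved 0.10 Å too long. The potential approximates ωB97M-V with def2-TZVPD. The energy of the saddle point was lowered by three tenths of a kcal/mol, a shift fitted to DFT on like steps.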